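Which bonds have to be made and broken in `CC(C)[N+:1](=[CH2:4])[B-:6](F)(F)[CH2:7]/[CH:2]=[CH:9]/C>>CC(C)[N:1]([CH2:4][C@H:9](C)[CH:2]=[CH2:7])[B:6](F)F`? C9-C4 forms and C7-B6 breaks.

The step drawn here, read from left to right, is a transfer of the allyl group from boron to the imine carbon within the adduct of an allylborane with an imine, over a ring of six, giving an aminoborane.

What is the molecule on the left? The reactant, `[CH2:4]=[N+:1](C(C)C)[B-:6](F)(F)[CH2:7]/[CH:2]=[CH:9]/C`, is a single molecule with a formal positive charge on N1 and a formal negative charge on B6. C4 is a methylene end, double-bonded to N1, and an isopropyl group sits on N1. Two fluorines sit on B6. C7 is the boron-bound end of a four-carbon chain, in which C2 is double-bonded to C9 and a methyl group sits on C9.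

What is the molecule on the right? The product, `[CH2:7]=[CH:2][C@@H:9](C)[CH2:4][N:1]([B:6](F)F)C(C)C`, is again a single molecule, an aminoborane with no formal charges. C4 is now a methylene link between N1 and C9. C9 carries the methyl group and is a stereocentre, drawn with one configuration. C7 is a terminal methylene carbon, no longer attached to boron.

What becomes of the double bonds as drawn? C2-C7 rises to a double bond, and C9-C2 drops to a single bond. N1-C4 drops to a single bond as well, and the chain ends as a vinyl group on C9.

In this class one molecule becomes another; geometries, harmonic frequencies and energies are all computed at B3LYP-D3(BJ)/def2-SVP in the gas phase; each reaction energy is the difference between the reactant and the product, each at its lowest located minimum: what the product side has, less what the reactant side has.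

This step's reaction energy is -21.1 kcal/mol in electronic energy and -19.4 kcal/mol with zero-point energy: a correction of +1.7 kcal/mol.

The correction is a change in zero-point energy, the energy that every vibration keeps even at absolute zero: no molecule is gained or lost here, so the correction reflects stiffer or softer vibrations, not more or fewer of them.

Leaving the class aside and counting all 14,077 computed steps in which one molecule becomes another, none larger than 26 non-hydrogen atoms, the middle one of the corrections is 0.0 kcal/mol; four in five stay between -0.9 kcal/mol and +1.8 kcal/mol; so a step of no known class is estimated by its electronic reaction energy unchanged, with 1.8 kcal/mol as the margin.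

In this class by itself 42 steps are counted: a median correction of +1.8 kcal/mol, with four in five from +1.4 kcal/mol to +2.2 kcal/mol; the step told here stands inside that range.

With the class known, add 1.8 kcal/mol to a further step's electronic reaction energy to get the one with zero-point energy, with a margin of 0.4 kcal/mol (how far that range reaches from its median); a margin here is on the correction alone, not on the reaction energy's own accuracy.

Here the rule by the count of molecules leaves -21.1 kcal/mol as it stands, and the calculation gives -19.4 kcal/mol: a gap of 1.7 kcal/mol, inside that rule's margin of 1.8 kcal/mol.

By the class's rule the estimate is -21.1 kcal/mol plus 1.8 kcal/mol, or -19.3 kcal/mol: a gap of 0.1 kcal/mol to the computed -19.4 kcal/mol, inside that rule's margin of 0.4 kcal/mol; of the two the class's rule lands nearer.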